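`FC(F)(F)O[C:5](=[CH2:8])/[CH:9]=[CH:2]\[CH3:4]`

Two bonds to one hydrogen carry this reaction: H4-C8 forms and H4-C4 breaks. The whole change, with labels on the reacting atoms, is `FC(F)(F)O[C:5](=[CH2:8])/[CH:9]=[CH:2]\[CH3:4]>>FC(F)(F)O/[C:5]([CH3:8])=[CH:9]/[CH:2]=[CH2:4]`.

What does the reactant offer? In `FC(F)(F)O[C:5](=[CH2:8])/[CH:9]=[CH:2]\[CH3:4]` the hydrogen H4 belongs to the methyl carbon C4, which hangs on C2. C2 is doubly bonded to C9, C9 is singly bonded to C5, and C5 is doubly bonded to the methylene carbon C8. C5 also bears the trifluoromethoxy group, which is drawn the same on both sides of the arrow.

What has to happen to the carbon chain when H4 moves from one end to the other? In the product `FC(F)(F)O/[C:5]([CH3:8])=[CH:9]/[CH:2]=[CH2:4]` the atom C8 has become a methyl carbon and C4 a methylene end. C4-C2 rises to a double bond. C2-C9 drops to a single bond. C9-C5 rises to a double bond. C5-C8 drops to a single bond. The two double bonds of the chain have each moved by one position, and the hydrogen has travelled from C4 to C8.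

Three things are open. Where on the path does the transition state lie? How do the two bonds to H4 share the hydrogen there? And how high is the barrier?

Two conventions are needed before the path can be followed. For the energies, barriers are counted from the minimum at the reactant end of the path; unless something else is named they are given in electronic energy, in the gas phase, at B3LYP-D3(BJ)/def2-SVP. For the bonds, the bond orders are of Wiberg's kind, in the IAO basis.

Where does H4 stand near the reactant end of the stretch, and what is the energy there? The thing to look at is its distance to each of the two carbon atoms that compete for it. The calculation finds that at 3% of the stretch of the path in which the bonds change the electronic energy at B3LYP-D3(BJ)/def2-SVP in the gas phase is 13.4 kcal/mol above the minimum at the reactant end of the path, with H4-C8 at 2.03 Å (bond order 0.05), H4-C4 at 1.11 Å (0.89).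

Does the path pass through any resting place between the two ends? In the calculation, the path has a single stage.

Where, then, is the top? Along the computed path, the transition state lies at 50% of the stretch of the path in which the bonds change. By another yardstick, judged by how far the bond changes have come, the transition state is central.

What does the hydrogen look like at that place? Again the two distances from H4 and the two bond orders are what to read, now side by side. The optimised saddle point lies on the path here, and at 50% of the stretch of the path in which the bonds change the electronic energy at B3LYP-D3(BJ)/def2-SVP in the gas phase is 33.2 kcal/mol above the minimum at the reactant end of the path, with H4-C8 at 1.44 Å (bond order 0.46), H4-C4 at 1.43 Å (0.46).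

How do the two bonds to H4 compare in their progress at this point? Counted bond by bond, at the transition state, H4-C4 and H4-C8 are about equally far along. The halfway marks of both bonds can be located as well: H4-C4 reaches half of its change at 49% of the stretch of the path in which the bonds change, and H4-C8 reaches half of its change at 51% of that stretch.

How high is the barrier, finally, and what does a second level of theory make of the same geometries? The path itself has a 33.2 kcal/mol barrier in electronic energy above the minimum at the reactant end of the path at B3LYP-D3(BJ)/def2-SVP in the gas phase. Single-point energies on these structures give a 37.7 kcal/mol barrier in electronic energy above the minimum at the reactant end of the path at ωB97M-V/def2-TZVP//B3LYP-D3(BJ)/def2-SVP in the gas phase.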